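The reaction `COc1ccc([C:9]#[N+:2][CH2-:8])cc1.CC[C:7]#[CH:1]>>CC[C:7]1=[CH:1][C:9](c2ccc(OC)cc2)=[N:2][CH2:8]1` carries a para-methoxyphenyl group on C9 of the nitrile ylide and an ethyl group on C7 of the alkyne. The step drawn here, read from left to right, is a 1,3-dipolar cycloaddition of a nitrile ylide to an alkyne. The ylide `[CH2-:8][N+:2]#[C:9]c1ccc(OC)cc1` has a chain of three reacting atoms: C9 is triply bonded to N2, which bears a formal positive charge, and N2 is bonded to C8, a methylene end with a formal negative charge. The other reactant, `[CH:1]#[C:7]CC`, is a terminal alkyne, in which C1 bears one hydrogen and is triply bonded to C7. The product `CC[C:7]1=[CH:1][C:9](c2ccc(OC)cc2)=[N:2][CH2:8]1` is an uncharged five-membered ring of four carbons and one nitrogen. Two bonds are new on the product side: C9-C1 forms between the aryl-bearing end of the ylide and the hydrogen-bearing end of the alkyne, and C8-C7 forms between the methylene end and the ethyl-bearing end. No bond is drawn as broken. C1-C7, a triple bond in the alkyne, is drawn as a double bond in the product, and the triple bond that links C9 to N2 in the ylide is likewise drawn as a double bond there. The formal charges on N2 and C8 are absent from the product. In the ring, the ethyl-bearing C7 stands next to the methylene carbon C8, and C1, with its hydrogen, stands next to the aryl-bearing C9. The geometries come from B3LYP-D3(BJ)/def2-SVP and stay the same at both levels; the energies are electronic, in the gas phase; a reaction energy is the difference between the separate, relaxed molecules of the two sides. The reaction energy of this step is -92.5 kcal/mol at B3LYP-D3(BJ)/def2-SVP, -95.4 kcal/mol at ωB97M-V/def2-TZVP: a shift of -2.9 kcal/mol. Within the class, over 296 counted steps, the shift has a median of -2.9 kcal/mol, eight of ten from -4.5 kcal/mol to -2.2 kcal/mol; this step, one of those counted, lies inside that span. For a further step in this class, take 2.9 kcal/mol off its reaction energy at B3LYP-D3(BJ)/def2-SVP to estimate the one at ωB97M-V/def2-TZVP, allowing 1.6 kcal/mol (how far that span reaches from its median); the margin tells how well the one level can stand in for the other in this class, not how accurate either is. On this step -92.5 kcal/mol less 2.9 kcal/mol gives -95.4 kcal/mol, which is the value computed at ωB97M-V/def2-TZVP to the tenth.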